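What does the step `CC(=O)c1cc[c:8]([O:1]/[C:6](C(F)(F)F)=[N:3]/C)cc1>>CC(=O)c1cc[c:8]([N:3](C)[C:6](C(F)(F)F)=[O:1])cc1` do to its bonds, and what does the calculation give for its barrier?

In the reactant `C/[N:3]=[C:6](/[O:1][c:8]1ccc(C(C)=O)cc1)C(F)(F)F`, an aryl imidate of trifluoroacetic acid, C6 bears a trifluoromethyl group and is joined to O1 by a single bond and to N3 by a double bond. N3 carries a methyl group, and C6 is its only other neighbour. O1 links C6 to C8, a carbon of a six-membered benzene ring. C8 bears no hydrogen: its neighbours are two ring carbons and O1. The ring carries an acetyl group para to C8, and this group stands apart from the atoms that react.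

The step drawn here, read from left to right, is a Chapman rearrangement.

Four atoms take part: C8, O1, C6 and N3. The aryl group leaves O1 and ends on N3, with one molecule on each side of the arrow, and reactant and product are isomers. C8-O1 breaks and C8-N3 forms in the same step. Two further bonds stay between the same atoms and change in order: O1-C6 rises to a double bond, and C6-N3 drops to a single bond. The trifluoromethyl group stays on C6, the methyl group stays on N3, and C8 stays in the ring.

The product `CC(=O)c1cc[c:8]([N:3](C)[C:6](=[O:1])C(F)(F)F)cc1` is a tertiary amide of trifluoroacetic acid. Its new bond joins the ring carbon C8 to N3, which now bears three carbons: C8, C6 and the methyl carbon. O1 is now the carbonyl oxygen on C6, with C6 as its one neighbour.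

The geometries come from B3LYP-D3(BJ)/def2-SVP; the barriers, electronic energies in the gas phase, count from the reactant at its lowest located minimum. This step's barrier reads 44.8 kcal/mol at M06-2X/def2-TZVP and 41.0 kcal/mol at ωB97M-V/def2-TZVP, a move by -3.8 kcal/mol. Its class, 102 steps computed alike, has a median of -3.0 kcal/mol for that change, with eight of ten from -3.7 kcal/mol to -2.7 kcal/mol: this step lies under the lower end of that span. A next step of this class computed alike: its barrier at M06-2X/def2-TZVP plus the class's median, give or take 0.7 kcal/mol, is what to expect at ωB97M-V/def2-TZVP: it held in eight of ten or more of these steps. Tried on this step: 41.8 kcal/mol expected, 41.0 kcal/mol found at ωB97M-V/def2-TZVP: off by 0.8 kcal/mol, outside the allowance.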